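Which bonds, named by their atom labels, have to be made and broken in `[CH2:4]=[NH+:1][CH2-:9].COC[C:8](C)=[CH2:6]>>COC[C@:8]1(C)[CH2:9][NH:1][CH2:4][CH2:6]1`?

The step drawn here, read from left to right, is a 1,3-dipolar cycloaddition of an azomethine ylide to an alkene.

Two bonds form. C4-C6 joins a methylene end of the ylide to the methylene end of the alkene, and C9-C8 joins the other ylide end to the substituted alkene carbon. Two drawn double bonds are gone on the product side: C4-N1 drops to a single bond, and C6-C8 drops to a single bond.

What is each molecule? On the reactant side, `[CH2:4]=[NH+:1][CH2-:9]` is a chain of C4, N1 and C9, with a formal positive charge on N1 and a formal negative charge on C9. Its partner, `[CH2:6]=[C:8](C)COC`, is an alkene that also holds an ether oxygen. On the product side stands one neutral molecule, `COC[C@@:8]1(C)[CH2:6][CH2:4][NH:1][CH2:9]1`, whose ring of five atoms holds C4, C6, C8, C9 and N1.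

What sits at the reacting atoms? C8 carries a methyl group and a methoxymethyl group, while C4, C6 and C9 each carry two hydrogens. In the product, C8 is a stereocentre as drawn.

The level is B3LYP-D3(BJ)/def2-SVP in the gas phase, for geometries and harmonic frequencies too; both reaction energies are taken between the separate, relaxed molecules of the two sides, the reactant side's energy being taken off the product side's; the class is one in which two molecules become one; each species counts as an ideal gas at 1 atm, 298.15 K.

The electronic reaction energy of this step, -66.9 kcal/mol, becomes -47.6 kcal/mol in free energy: the correction amounts to +19.3 kcal/mol.

+14.6 kcal/mol is the entropy term by itself: two freely moving molecules have become one, which trades translation and rotation for vibration; zero-point energy and thermal enthalpy make up the other +4.7 kcal/mol of the correction.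

Across all classes, over 22,021 computed steps in which two molecules become one (none larger than 28 non-hydrogen atoms), the corrections centre on a median of +18.1 kcal/mol, with four in five between +16.1 kcal/mol and +19.7 kcal/mol; where no class is known, add 18.1 kcal/mol to the electronic reaction energy and keep a margin of 2.0 kcal/mol. That count is mostly of cycloadditions, though, and a whole class of any kind can lie outside its margin, often at about 15 kcal/mol.

Within the class, over 449 counted steps, the correction has its median at +18.7 kcal/mol; +17.6 kcal/mol to +19.7 kcal/mol holds four of five; the step told here stands inside that range.

With the class known, add 18.7 kcal/mol to a further step's electronic reaction energy to get the one in free energy, with a margin of 1.1 kcal/mol (how far that range reaches from its median); neither margin says how accurate a reaction energy is at this level: each measures the spread of the correction.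

For this step the coarser estimate is -48.8 kcal/mol, the computed value -47.6 kcal/mol: 1.2 kcal/mol away, inside the coarser rule's margin of 2.0 kcal/mol.

The class's rule yields -66.9 kcal/mol plus 18.7 kcal/mol, that is -48.2 kcal/mol, and leaves 0.6 kcal/mol to the computed -47.6 kcal/mol: inside the class's margin of 1.1 kcal/mol; of the two the class's rule lands nearer.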